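`FC(F)[C:4]#[N+:6][S-:5].C[C:2](C)=[CH:8]OC(F)(F)F>>C[C:2]1(C)[S:5][N:6]=[C:4](C(F)F)[C@H:8]1OC(F)(F)F`

`[CH:4]#[N+:6][S-:5].C[C:2](C)=[CH:8]OC(F)(F)F>>C[C:2]1(C)[S:5][N:6]=[CH:4][C@@H:8]1OC(F)(F)F`

The two reactions drawn here belong to one class: read from left to right, each is a 1,3-dipolar cycloaddition of a nitrile sulfide to an alkene.

The single change between the two structures sits on C4: the difluoromethyl member has a difluoromethyl group there, and the hydrogen member has a plain hydrogen. The nitrile sulfide in each is a three-atom chain of C4, N6 and S5, drawn with a triple bond from C4 to N6, a plus charge on N6 and a minus charge on S5. The alkene partner is the same in both: C2 carries two methyl groups, and C8, at the other end of the double bond, carries one hydrogen and a trifluoromethoxy group. In both reactions two bonds form: C4-C8 joins the carbon end of the nitrile sulfide to the oxygen-bearing alkene carbon, and S5-C2 joins its sulfur end to the carbon with the two methyl groups. No bond comes apart entirely: C8-C2 drops to a single bond, and C4-N6 goes from a triple to a double bond. The changed group sits directly on an atom that gains a bond. Each product is a neutral five-membered ring holding one sulfur, one nitrogen and three carbons. Going round the ring, C2 is bonded to S5, S5 to N6, N6 by a double bond to C4, C4 to C8, and C8 back to C2. The methyl groups stay on C2, and the trifluoromethoxy group stays on C8.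

The energies at both levels rest on the geometries optimised at B3LYP-D3(BJ)/def2-SVP; all barriers here are electronic energies in the gas phase; a gap is called only where it is larger than 1.0 kcal/mol; a barrier means, for both members, the height above the separated molecules.

For the difluoromethyl member the barrier at B3LYP-D3(BJ)/def2-SVP is 4.3 kcal/mol, for the hydrogen member it is 8.3 kcal/mol: the difluoromethyl member has the lower one, by 4.0 kcal/mol.

At B3LYP-D3(BJ)/def2-TZVP one finds a barrier of 8.8 kcal/mol for the difluoromethyl member and of 11.0 kcal/mol for the hydrogen member: the difluoromethyl member has the lower one, by 2.2 kcal/mol.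

The difluoromethyl member's barrier moves by +4.5 kcal/mol from B3LYP-D3(BJ)/def2-SVP to B3LYP-D3(BJ)/def2-TZVP, the hydrogen member's by +2.7 kcal/mol: the gap (the hydrogen member's barrier less the difluoromethyl member's) goes from +4.0 kcal/mol to +2.2 kcal/mol and so moves by 1.8 kcal/mol.

Taking the counted pairs of the class together, 522 pairs of 364 reactions, a single barrier moves by a median of 2.7 kcal/mol, the gap of a pair by a median of 0.4 kcal/mol, signs left aside; eight of ten gaps keep within 0.8 kcal/mol; the order that is called at B3LYP-D3(BJ)/def2-SVP, in 284 pairs, stands at B3LYP-D3(BJ)/def2-TZVP in 254, is turned round in none and is too close to call in 30; this pair is one of those counted.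

Should a further pair of this class come up, take the gap at B3LYP-D3(BJ)/def2-SVP as the estimate of the gap at B3LYP-D3(BJ)/def2-TZVP, usually to within 0.8 kcal/mol; a single barrier is another matter: its median move, 2.7 kcal/mol, is at least twice the gap's, 0.4 kcal/mol; none of these numbers says how accurate either level is.

This pair's own move of the gap, 1.8 kcal/mol, lies beyond the 0.8 kcal/mol of eight in ten; the pair's order holds: the difluoromethyl member has the lower barrier at B3LYP-D3(BJ)/def2-SVP and at B3LYP-D3(BJ)/def2-TZVP.

How often such an estimate holds was counted on some computed cases of the class; for further cases it may hold less often.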